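`C[C:8](O[C:4](C)=[C:7](C)C)=[O:9]`

Question: what does exchanging the methyl group on C4 for an amino group do to the barrier and to the transition state of this ring closure?

The single change is the group on C4. In the methyl member the reactant is `C[C:8](O[C:4](C)=[C:7](C)C)=[O:9]`, in the amino member it is `C[C:8](O[C:4](N)=[C:7](C)C)=[O:9]`, and every other atom is the same in both. C4 is itself a reacting atom: it is one end of the new carbon-carbon bond, and it is bonded to C7, the carbon that takes up O9. In both members C4-C8 forms and C7-O9 forms, C4-C7 drops to a single bond and C8-O9 drops to a single bond, and the four reacting atoms make a ring of four atoms at the transition state. The products are `CC1(C)OC2(C)OC12C` and `CC1(C)O[C@@]2(C)O[C@@]12N`.

Three things are open. How high is each barrier? How far has each new bond come at each saddle point? What charge sits on each reacting atom?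

For the energies, what follows is electronic energy at B3LYP-D3/TZVP in the gas phase wherever nothing else is named, with each barrier counted from the reactant as the data set optimised it on its own. The energies are the RGD1 data set's own, at B3LYP-D3/TZVP; the set assigned each saddle point to its reaction with a trained classifier and reports no path followed from any of them at a DFT level; bond orders and charges are ours, at B3LYP-D3(BJ)/def2-SVP on the data set's geometries. On the barriers, going from the methyl member to the amino member raises the barrier in electronic energy at B3LYP-D3/TZVP in the gas phase (above the reactant as the data set optimised it on its own) by 5.1 kcal/mol, from 77.2 kcal/mol to 82.3 kcal/mol.

Now the two saddle points, bond by bond. A note on terms: the bond orders are of Wiberg's kind, in the IAO basis and the charges are IAO charges, at B3LYP-D3(BJ)/def2-SVP on the data set's geometries. The varied group stands on C4. The bond to ask about at once is the one that C4 forms to C8, and for it the optimised structures show that C8-C4 at the transition state of the methyl member, 1.57 Å, and C4-C8 at the transition state of the amino member, 1.58 Å, are about the same. Next comes the bond from the neighbouring carbon to oxygen: C7-O9 at the transition state of the methyl member, 2.24 Å, and that bond at the transition state of the amino member, 2.23 Å, are about the same. Which of the two new bonds has come further within each member? In the methyl case, C8-C4 is further along than C7-O9 at the transition state of the methyl member. In the amino case, C4-C8 is further along than C7-O9 at the transition state of the amino member. As to where the saddle point lies between the two sides, the transition state is central in both members.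

The charges are taken atom by atom, beginning with the carbon that bears the varied group: the charge on C4 at the transition state of the methyl member, 0.11 e, is more negative than that at the transition state of the amino member, 0.18 e. For its neighbour, the charge on C7 at the transition state of the methyl member, 0.28 e, and that at the transition state of the amino member, 0.26 e, are about the same. On the carbonyl side, the charge on C8 at the transition state of the methyl member, 0.46 e, and that at the transition state of the amino member, 0.47 e, are about the same, and the charge on O9 at the transition state of the methyl member, -0.61 e, and that at the transition state of the amino member, -0.61 e, are about the same.

What remains is the energy of the product side: the reaction energy in electronic energy at B3LYP-D3/TZVP in the gas phase (between the molecules of the two sides, each as the data set optimised it on its own) for the methyl member, 41.2 kcal/mol, is lower than that for the amino member, 43.1 kcal/mol.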